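Let us draw the two partners on the board. In `COC(=O)C[N+:3](=[CH2:7])[O-:5]` we have N3 with a formal positive charge, and it carries a methylene end, C7, and an oxygen, O5, with a formal negative charge. Its third group is a methylene link to the ester group. In `C[C:8]([N+](=O)[O-])=[CH2:2]` we see C8 bearing a methyl group and a nitro group, and its partner in the double bond, C2, is an unsubstituted methylene end.

The ends C7 and O5 have to reach the ends C2 and C8. Two bonds form, and the reacting atoms make a ring of five atoms at the transition state. C7-N3 drops to a single bond, and C2-C8 drops to a single bond. The fork is which end goes where. One way, C7-C2 and O5-C8 form, and we call that substituted carbon at oxygen; its exo form is `COC(=O)C[N+:3](=[CH2:7])[O-:5].C[C:8]([N+](=O)[O-])=[CH2:2]>>COC(=O)C[N:3]1[CH2:7][CH2:2][C@@:8](C)([N+](=O)[O-])[O:5]1`. The other way, C7-C8 and O5-C2 form, and we call that substituted carbon at carbon; its exo form is `COC(=O)C[N+:3](=[CH2:7])[O-:5].C[C:8]([N+](=O)[O-])=[CH2:2]>>COC(=O)C[N:3]1[CH2:7][C@@:8](C)([N+](=O)[O-])[CH2:2][O:5]1`. The endo paths form the same bonds under the other name, and they end at `COC(=O)CN1CC[C@](C)([N+](=O)[O-])O1` and `COC(=O)CN1C[C@](C)([N+](=O)[O-])CO1`. These are the mirror images of the exo products as drawn, but the hand is arbitrary, since each path gives both enantiomers.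

From the structures alone, what would one guess? The forecaster reasoned that the nitro group on C8 would leave C2 as the position most depleted of electron density. It reasoned that O5 should pair with C2 and that C7 should pair with C8. The forecaster expected that the opposite pairing would fight the polarization of the double bond and would bring no electronic payoff. The forecaster argued that both substituted carbon at oxygen paths should therefore lie higher. The forecaster judged that the nitro group would meet fewer repulsions from the nitrogen substituent in the exo approach, and that exo should edge out endo in each pairing.

Unless something else is named, an energy here is an electronic energy at ωB97M-V/def2-TZVP on geometries from B3LYP-D3(BJ)/def2-SVP in the gas phase, and a barrier is counted from the separated molecules. The four barriers: the blind forecast that the barriers would rise in the order the exo substituted carbon at carbon path, the endo substituted carbon at carbon path, the exo substituted carbon at oxygen path and the endo substituted carbon at oxygen path does not hold: in rising order of the barrier in electronic energy above the separated molecules at ωB97M-V/def2-TZVP//B3LYP-D3(BJ)/def2-SVP in the gas phase: the endo substituted carbon at oxygen path, 3.0 kcal/mol; the endo substituted carbon at carbon path, 4.7 kcal/mol; the exo substituted carbon at oxygen path, 6.7 kcal/mol; the exo substituted carbon at carbon path, 8.2 kcal/mol.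

Take the two endo paths side by side. The endo substituted carbon at oxygen path is favoured over the endo substituted carbon at carbon path, of the paths computed. For the gap between them, the calculation has it that the barrier in electronic energy above the separated molecules at ωB97M-V/def2-TZVP//B3LYP-D3(BJ)/def2-SVP in the gas phase of the endo substituted carbon at oxygen path lies 1.7 kcal/mol below that of the endo substituted carbon at carbon path. With C7-C2 and O5-C8 forming under both names, endo and exo stand apart as well: the barrier in electronic energy above the separated molecules at ωB97M-V/def2-TZVP//B3LYP-D3(BJ)/def2-SVP in the gas phase of the exo substituted carbon at oxygen path lies 3.7 kcal/mol above that of the endo substituted carbon at oxygen path.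

What do the four saddle points look like? We read them by bond order and charge, and the bond orders are of Wiberg's kind, in the IAO basis and the charges are IAO charges, at B3LYP-D3(BJ)/def2-SVP. Start with the exo substituted carbon at oxygen path, where C7-C2 has made 42% of its change in bond order at the transition state of the exo substituted carbon at oxygen path and O5-C8 has made 24% of its change in bond order. Put side by side, at the transition state of the exo substituted carbon at oxygen path, C7-C2 is further along than O5-C8, and the transition state of the exo substituted carbon at oxygen path is early.

The endo substituted carbon at oxygen path has the same two bonds: C7-C2 has made 45% of its change in bond order at the transition state of the endo substituted carbon at oxygen path and O5-C8 has made 22% of its change in bond order. C7-C2 is further along than O5-C8 at the transition state of the endo substituted carbon at oxygen path, and the transition state of the endo substituted carbon at oxygen path is early.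

The other two paths form C7-C8 and O5-C2. On the exo substituted carbon at carbon path, C7-C8 has made 34% of its change in bond order at the transition state of the exo substituted carbon at carbon path and O5-C2 has made 46% of its change in bond order. There the transition state of the exo substituted carbon at carbon path is early. For the endo substituted carbon at carbon path, C7-C8 has made 32% of its change in bond order at the transition state of the endo substituted carbon at carbon path and O5-C2 has made 50% of its change in bond order. Here the transition state of the endo substituted carbon at carbon path is central.

Then the charges on the two carbons of `[CH2:2]=[C:8](C)[N+](=O)[O-]`, taken on the two endo paths. The endo substituted carbon at oxygen path shows C2 with a charge of -0.28 e at the transition state of the endo substituted carbon at oxygen path beside C8 with a charge of 0.09 e. The endo substituted carbon at carbon path shows C2 with a charge of -0.16 e at the transition state of the endo substituted carbon at carbon path beside C8 with a charge of -0.02 e.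

Beyond the saddle points stand the four rings, and for them we have this order: in rising order of the reaction energy in electronic energy between the separate, relaxed molecules of the two sides at ωB97M-V/def2-TZVP//B3LYP-D3(BJ)/def2-SVP in the gas phase: the endo substituted carbon at oxygen path, -43.1 kcal/mol, and the exo substituted carbon at oxygen path, -43.0 kcal/mol, about the same; the endo substituted carbon at carbon path, -37.9 kcal/mol, and the exo substituted carbon at carbon path, -37.2 kcal/mol, about the same. The small gap between the endo and exo products of each pairing can only come from the conformers computed. Does the reaction energy go along with the barrier here?

Among the four paths, in three of the four pairs that differ in both, the lower barrier in electronic energy above the separated molecules at ωB97M-V/def2-TZVP//B3LYP-D3(BJ)/def2-SVP in the gas phase goes with the lower reaction energy between the separate, relaxed molecules of the two sides, in the other one with the higher; in two further pairs the barrier differs though the reaction energy does not.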